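Two bonds have to be made in `CS(=O)(=O)[N:5]=[N+:1]=[N-:6].O=C1CCC[CH:2]=[CH:4]1>>CS(=O)(=O)[N:5]1[N:1]=[N:6][C@@H:4]2C(=O)CCC[C@H:2]12`: N5-C2 and N6-C4. No bond is drawn as broken outright. What gives way is double-bond character: C2-C4 drops to a single bond, and N5-N1 drops to a single bond. N1-N6 is drawn double on both sides of the arrow. As drawn, from left to right, this step is a 1,3-dipolar cycloaddition of an azide to an alkene.

Take the two reactants one at a time. The azide `CS(=O)(=O)[N:5]=[N+:1]=[N-:6]` is a chain of three nitrogens, N5, N1 and N6. N5 carries the methylsulfonyl group through its sulfur, N1 is the middle atom with the formal plus charge, and N6 is the bare end with the formal minus charge. The other reactant, `O=C1[CH:4]=[CH:2]CCC1`, is a ketone in a six-membered ring. Its carbon-carbon double bond is C2-C4. C4 is bonded straight to the carbonyl carbon, and C2 is bonded to one of the three ring methylene groups. Those methylene groups and the carbonyl group are drawn alike on both sides of the arrow.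

The product `CS(=O)(=O)[N:5]1[N:1]=[N:6][C@@H:4]2C(=O)CCC[C@@H:2]21` holds a new five-membered ring fused to the six-membered one. Its atoms are N5, N1, N6, C4 and C2, and the two rings share C2-C4. Read across the arrow, C2 and C4 each go from a double-bonded carbon to a carbon bearing a nitrogen, and each keeps its one hydrogen. N5 keeps the methylsulfonyl group.

Now for the path, from the reactant end. Throughout, unless something else is named, an energy here is an electronic energy at B3LYP-D3(BJ)/def2-SVP in the gas phase and a barrier is counted from the complex of the two partners. For the bonds, the charges are IAO charges and the bond orders are of Wiberg's kind, in the IAO basis.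

Watch N5-C2 and N6-C4 on the way up: 25% of the way along the stretch of the path in which the bonds change, the electronic energy at B3LYP-D3(BJ)/def2-SVP in the gas phase lies 16.8 kcal/mol above the complex of the two partners; N5-C2 measures 2.32 Å (bond order 0.16), N6-C4 measures 2.36 Å (0.16).

Where does the transition state lie? 45% of the stretch of the path in which the bonds change lies before the transition state.

How high is that pass? The calculation gives a barrier of 19.5 kcal/mol in electronic energy above the complex of the two partners at B3LYP-D3(BJ)/def2-SVP in the gas phase. Beside it stands a barrier of 23.8 kcal/mol in electronic energy above the complex of the two partners at ωB97M-V/def2-TZVP//B3LYP-D3(BJ)/def2-SVP in the gas phase.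

Is this transition state early or late? Early or late is judged here by the bond orders: on average the two forming bonds have come 36% of their way at the transition state (early under 40%, late over 60%), which makes it early; the place on the way, in per cent of the stretch, is a second measure. The path runs in one stage.

On the other side of the pass, look again at N5-C2 and N6-C4: 97% of the way along the stretch of the path in which the bonds change, the electronic energy at B3LYP-D3(BJ)/def2-SVP in the gas phase lies 5.0 kcal/mol below the complex of the two partners; N5-C2 measures 1.61 Å (bond order 0.86), N6-C4 measures 1.57 Å (0.92).

The point at 97% of that stretch is not the path's end: its energy stands 8.4 kcal/mol above the minimum at the product end of the path. Over the whole step the calculation gives a reaction energy that comes to -13.4 kcal/mol in electronic energy between the minima at the two ends of the path at B3LYP-D3(BJ)/def2-SVP in the gas phase.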